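As drawn in `C=[C:9](/[C:2](N)=[CH:5]\C)[CH:3](O)[NH2:7]>>[H]/[N:7]=[CH:3]\O.C=[C:9]=[C:2](N)[CH2:5]C`, C3 of the open-chain reactant bears a hydroxyl group and the amino nitrogen N7, while its neighbour C9 bears a terminal methylene group and links C3 to C2, which carries a second amino group. The class of this step gathers steps that start from one molecule, drawn from two public data sets and recomputed alike, in each of which, as here, a carbon-hydrogen bond forms, a carbon-carbon bond breaks, a hydrogen-nitrogen bond breaks, a carbon-carbon single bond becomes a double bond, a carbon-nitrogen single bond becomes a double bond and a carbon-carbon double bond becomes a single bond. In the steps of one class the same bonds change and the same ones share an atom; the members have at most 10 non-hydrogen atoms. C2 is joined by a double bond to C5, which bears one hydrogen and a methyl group. C3 bears one hydrogen of its own, and N7 bears two, one of them H7. H7 changes partner: the N7-H7 bond breaks and the C5-H7 bond forms. The C3-C9 bond breaks, which divides the carbon skeleton between two molecules. C3-N7 rises to a double bond, C2-C9 rises to a double bond, and C2-C5 drops to a single bond. At the saddle point the reacting atoms C5, H7, N7, C3, C9 and C2 form a ring of six atoms. One product, `[H]/[N:7]=[CH:3]\O`, has C3 bearing a hydrogen and the hydroxyl group and N7 bearing one hydrogen. The other, `C=[C:9]=[C:2](N)[CH2:5]C`, has two adjacent double bonds meeting at C9, and C5 now bears two hydrogens and the methyl group, with C2 bearing the amino group. Electronic energies in the gas phase, barriers from the minimum at the reactant end of the path; both levels on geometries from B3LYP-D3(BJ)/def2-SVP. Between B3LYP/def2-SVP and B3LYP-D3(BJ)/def2-SVP this step's barrier moves by +0.1 kcal/mol: from 51.1 kcal/mol to 51.2 kcal/mol. The 62 steps of its class computed alike show -0.8 kcal/mol in the median for that change, eight of ten between -1.5 kcal/mol and -0.2 kcal/mol: this step lies over the upper end of that span. A next step of this class computed alike: its barrier at B3LYP/def2-SVP plus the class's median, give or take 0.7 kcal/mol, is what to expect at B3LYP-D3(BJ)/def2-SVP: it held in eight of ten or more of these steps. For this step the sum of 51.1 kcal/mol and the median is 50.3 kcal/mol; the barrier at B3LYP-D3(BJ)/def2-SVP is 51.2 kcal/mol, 0.9 kcal/mol away, outside the allowance; without the median the distance is 0.1 kcal/mol; here the barrier at B3LYP/def2-SVP taken as it is lies nearer than the sum. This step is itself among the 62 steps counted.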